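`CCC(=O)C(C)(C)[C:4]#[CH:9].C[S:7][OH:8]>>CCC(=O)C(C)(C)/[CH:4]=[CH:9]/[S@:7](C)=[O:8]`

`CC(C)(c1c(F)c(F)c(F)c(F)c1F)[C:4]#[CH:9].C[S:7][OH:8]>>CC(C)(c1c(F)c(F)c(F)c(F)c1F)/[CH:4]=[CH:9]/[S@:7](C)=[O:8]`

The two reactions shown share their class: either one, taken from left to right as drawn, is a syn addition of a sulfenic acid to an alkyne over five centres, giving the vinyl sulfoxide.

The single change between the two structures is one group: the propanoyl member carries a propanoyl group where the pentafluorophenyl member carries a pentafluorophenyl ring. On the left-hand side of each reaction stand two separate molecules. One is a terminal alkyne, with C4 and C9 as its two triple-bonded carbons. The other is the sulfenic acid, with a methyl group on S7, then O8, and H8 on O8. On the right-hand side of each reaction stands one molecule, the vinyl sulfoxide. The account of the bonds is the same for both members. Two bonds are new on the right-hand side: C4-H8 and C9-S7. One bond is gone: O8-H8. Hydrogen (the former H8) now stands on C4, and sulfur S7 stands on C9, the alkyne end that carries its own hydrogen. C4-C9 is drawn triple on the left-hand side and double on the right-hand side. The sulfur-oxygen link is drawn single on the left-hand side and double on the right-hand side. C4 bears a carbon with two methyl groups, and that carbon bears the changed group. In the propanoyl member it is bonded to the carbonyl carbon of the group, in the pentafluorophenyl member to a ring carbon. On both sides of each reaction, that one carbon stands between the changed group and C4.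

The structures of reactants and products were optimised once, at B3LYP-D3(BJ)/def2-SVP, and their harmonic frequencies come from that level too; either member's reaction energy is a difference between the separate, relaxed molecules of the two sides: right-hand side less left-hand side; the reaction energies compared come from the single level B3LYP-D3(BJ)/def2-SVP, for the gas phase; lower means more negative or less positive, and a lower member is named only where the two differ by more than 1.0 kcal/mol; in the free energies the temperature is 298.15 K and each molecule is an ideal gas at 1 atm; two molecules end as one in both reactions: translation and rotation are given up for vibration, a loss of entropy that the free energy counts and the electronic energy does not.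

In electronic energy, -25.5 kcal/mol is computed as the reaction energy of the propanoyl member, -27.7 kcal/mol as that of the pentafluorophenyl member; the difference comes to 2.2 kcal/mol, and the lower value belongs to the pentafluorophenyl member.

Taken in free energy, the reaction energy is -10.6 kcal/mol in the propanoyl member's case and -12.3 kcal/mol in the pentafluorophenyl member's; the difference comes to 1.7 kcal/mol, and the lower value belongs to the pentafluorophenyl member.

Subtracting the propanoyl member's reaction energy from the pentafluorophenyl member's gives the energy of a formal exchange: the pentafluorophenyl member's reaction forwards, the propanoyl member's backwards.

From electronic energy to free energy, +14.9 kcal/mol is the shift of the propanoyl member's reaction energy and +15.4 kcal/mol that of the pentafluorophenyl member's: the difference goes from -2.2 kcal/mol to -1.7 kcal/mol, a change of 0.5 kcal/mol.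

From 172 reactions of this class 217 pairs were formed and counted: the median shift of a reaction energy is 14.9 kcal/mol in size, the median change of a difference 0.4 kcal/mol; eight in ten differences change by 0.8 kcal/mol or less; a lower member is named in electronic energy in 144 pairs; in free energy that member stays lower in 135, gives way in none, and the call is too close in 9; that count includes this pair.

If a further pair from the class is to be judged, estimate the difference in free energy by the one in electronic energy; eight times out of ten the two lie within 0.8 kcal/mol; in 135 of the 144 ranked pairs the lower member stays the same; one reaction energy alone shifts by 14.9 kcal/mol in the median, at least double the 0.4 kcal/mol of a difference; the counts compare one setting with the other and give no verdict on the harmonic treatment.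

For this pair the rule is off by 0.5 kcal/mol, a miss within the 0.8 kcal/mol that covers eight pairs in ten; the pentafluorophenyl member stays the lower member, in electronic energy and in free energy.

How often such an estimate holds was counted on some computed cases of the class; for further cases it may hold less often.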